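`C/[N:1]=[C:3](O)/[CH:6]=[CH:8]\C`

What does one hydroxy group on C6 do to the closure of a four-membered ring?

Start from the hydrogen member, `C/[CH:8]=[CH:6]\[C:3](O)=[N:1]\C`. This is an open chain: N1, with its methyl group, is double-bonded to C3; C3 carries a hydroxy group and is joined to C6; C6 is double-bonded to C8, the carbon with the other methyl group. C8-N1 forms and closes the ring of `C[CH:8]1[CH:6]=[C:3](O)[N:1]1C`. In the same step C6-C8 drops to a single bond, C3-N1 drops to a single bond and C3-C6 rises to a double bond. The hydroxy member, `C/[CH:8]=[C:6](O)\[C:3](O)=[N:1]\C`, is the same chain with a hydroxy group in place of the hydrogen on C6, and it closes to `CC1C(O)=C(O)N1C`.

The added group does not stand on C8, the carbon that gains the new bond. It stands on the neighbouring atom, C6, and C6 is a reacting atom all the same: C6-C8 and C3-C6 are both among the bonds that change. How high is the barrier with this group in place? Where does each transition state stand on its path, and where does each step end?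

For the energies, the level is ωB97M-V/def2-TZVP//B3LYP-D3(BJ)/def2-SVP in the gas phase and the energies are given in electronic energy, unless something else is named; a barrier is counted from the minimum at the reactant end of the path. In the calculation, going from the hydrogen member to the hydroxy member raises the barrier in electronic energy above the minimum at the reactant end of the path at ωB97M-V/def2-TZVP//B3LYP-D3(BJ)/def2-SVP in the gas phase by 7.6 kcal/mol, from 49.2 kcal/mol to 56.8 kcal/mol.

Now the transition states. In each member the reacting atoms form a ring of four atoms there. The bond to ask about is C8-N1, the new bond, which reaches the neighbour of C6. The bond orders are of Wiberg's kind, in the IAO basis, at B3LYP-D3(BJ)/def2-SVP. How far has this bond come in each member? Set side by side, the share of its change in bond order that C8-N1 has made at the transition state of the hydrogen member, 49%, and that at the transition state of the hydroxy member, 53%, are about the same. Along the whole path, the transition state is central in both members.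

Each step ends at the closed ring. As computed, the reaction energy in electronic energy between the minima at the two ends of the path at ωB97M-V/def2-TZVP//B3LYP-D3(BJ)/def2-SVP in the gas phase for the hydrogen member, 19.7 kcal/mol, is lower than that for the hydroxy member, 27.3 kcal/mol.

The method behind the geometries gives its own pair of barriers, with a barrier for the hydrogen member of 49.2 kcal/mol in electronic energy above the minimum at the reactant end of the path at B3LYP-D3(BJ)/def2-SVP in the gas phase and a barrier for the hydroxy member of 57.9 kcal/mol in electronic energy above the minimum at the reactant end of the path at B3LYP-D3(BJ)/def2-SVP in the gas phase.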